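`N#CCC1CC[C:7](=[O+:9][O-:8])CC1`

What does it cost to bring O8 onto C7, the carbon to which it is already tied through O9? The step as drawn is `N#CCC1CC[C:7](=[O+:9][O-:8])CC1>>N#CCC1CC[C:7]2(CC1)[O:9][O:8]2`. The step drawn here, read from left to right, is a closure of a carbonyl oxide to a dioxirane.

Start with what the drawing settles. On the left C7 carries a double bond to O9, O9 bears a formal positive charge, and O8, bound to O9 alone, bears a formal negative charge. On the right both formal charges are gone, and C7, O8 and O9 make up a ring. C7-O8 forms, and C7-O9 drops to a single bond. The larger ring has six carbons. A cyanomethyl group sits on the ring carbon opposite C7, so it stands on none of the reacting atoms.

The drawing leaves the rest open. Is there a true saddle point between the two ends? How close has O8 come to C7 there? How much bond exists at that distance, and how much double-bond character remains in C7-O9? Does charge shift between the atoms on the way?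

The saddle point is real: the calculation locates one, with a single imaginary frequency of 454i cm-1. The optimised structure has C7-O8 measuring 2.02 Å at the transition state, against C7-O8 measuring 1.40 Å at the product end of the path.

Does that distance carry any bond yet? To put this in numbers: by bond order is meant the Wiberg bond order in the IAO basis, by charge the IAO charge, at B3LYP-D3(BJ)/def2-SVP. The structure holds a bond order of 0.35 for C7-O8 at the transition state and a bond order of 1.35 for C7-O9. C7-O8 stands at 7% of its change in bond order. Where, then, does this point lie between the two ends? The saddle point is early. Does the path pause anywhere on its way? Along the path the bonds change in one stage.

And the charges, atom by atom? The reactant end has a charge of 0.29 e on C7 at the reactant end of the path beside a charge of -0.46 e on O8. The transition state has a charge of 0.43 e on C7 at the transition state beside a charge of -0.44 e on O8.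

Only now comes the opening question, the cost. For the energies, what follows is electronic energy with zero-point energy at ωB97M-V/def2-TZVP on geometries from B3LYP-D3(BJ)/def2-SVP in the gas phase, with each barrier counted from the reactant at its lowest located minimum, wherever nothing else is named. The climb comes out as a barrier that comes to 18.3 kcal/mol in electronic energy with zero-point energy above the reactant at its lowest located minimum at ωB97M-V/def2-TZVP//B3LYP-D3(BJ)/def2-SVP in the gas phase. Where does the closed ring lie relative to the open form? The step ends with a reaction energy of -25.3 kcal/mol in electronic energy with zero-point energy between the reactant and the product, each at its lowest located minimum at ωB97M-V/def2-TZVP//B3LYP-D3(BJ)/def2-SVP in the gas phase.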